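Bonds to make in `COC(=O)[C:1]1=[CH:4]CC[CH:5]=[CH:7]1.[CH2:3]=[O:8]>>COC(=O)[C:1]1=[CH:7][C@H:5]2CC[C@@H:4]1[O:8][CH2:3]2`: C5-C3 and C4-O8. None has to be broken outright, and the other four bonds on the list only change order.

The step drawn here, read from left to right, is a hetero-Diels-Alder reaction of a diene with a heterodienophile.

Start with the diene. It is a six-membered carbon ring holding a run of four carbons, C4, C1, C7 and C5, with double bonds C1-C4 and C5-C7 joined by the single bond C7-C1. The other two ring atoms are methylene groups, and they link C4 and C5 through a two-carbon chain, which ties both diene ends into the ring. C4, C5 and C7 each bear one hydrogen. C1 bears no hydrogen and carries the methyl ester group, attached through its carbonyl carbon. The ester therefore stands on an inner diene carbon, directly bonded to C4.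

The partner is formaldehyde: C3 bears two hydrogens and is doubly bonded to O8, with no other substituent on either atom. As drawn, O8 goes to C4, the diene end next to the ester-bearing carbon, and C3 goes to C5, the other end.

C1-C4 drops to a single bond, C5-C7 drops to a single bond, and C3-O8 drops to a single bond. C7-C1 rises to a double bond.

What is new in the product is a six-membered ring containing O8 and C3, which makes the skeleton bicyclic. C4 and C5 are now bridgeheads with drawn configurations: C4 bears O8, and C5 bears C3. The ester now stands on an alkene carbon.

Counted from the separated molecules: electronic energies, gas phase, geometries from B3LYP-D3(BJ)/def2-SVP throughout.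

From B3LYP-D3(BJ)/def2-SVP to ωB97M-V/def2-TZVP this step's barrier goes from 13.7 kcal/mol to 18.8 kcal/mol: by +5.1 kcal/mol.

That move has a median of +5.2 kcal/mol in its class (638 steps computed alike) and runs from +1.3 kcal/mol to +9.4 kcal/mol in eight of ten: this step lies inside that span.

For a next step of this class computed alike: add the class's median to the barrier at B3LYP-D3(BJ)/def2-SVP and allow for 4.2 kcal/mol: so near the sum came to the barrier at ωB97M-V/def2-TZVP in eight of ten or more of these steps.

For this step too the sum came within the allowance: 18.9 kcal/mol, 0.1 kcal/mol from its barrier at ωB97M-V/def2-TZVP.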